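The bonds we have to make can be read straight off the board, `C[N+:2](=[CH2:5])[CH2-:8].C[C:4]#[C:9]c1ccc(Br)cc1>>C[N:2]1[CH2:5][C:4](C)=[C:9](c2ccc(Br)cc2)[CH2:8]1`: they are C5-C4 and C8-C9. Let us look at the atoms they join. C5 and C8 are the two methylene carbons bonded to N2, and C4 and C9 are the two carbons of the triple bond, with the methyl group on C4 and the bromophenyl ring on C9. No bond is drawn as lost outright. C5-N2 drops to a single bond, and C4-C9 goes from a triple bond to a double bond as drawn. On the left, N2 carries a formal positive charge and C8 a formal negative one. On the right both charges are gone, and N2, C5, C4, C9 and C8 make a ring of five atoms.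

As drawn, from left to right, this step is a 1,3-dipolar cycloaddition of an azomethine ylide to an alkyne.

We have three questions for the board. How high is the saddle point? How far down does the product lie? And how far do those two numbers differ from one level to the next?

The saddle point, where the reacting atoms form a ring of five atoms, and the minima on both sides were optimised at B3LYP-D3(BJ)/def2-SVP in the gas phase. Every other level here is a single point on those same geometries. Energies are given in electronic energy at B3LYP-D3(BJ)/def2-SVP in the gas phase and a barrier is counted from the complex of the two partners, unless something else is named.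

For the climb, the calculation finds a 4.4 kcal/mol barrier at B3LYP-D3(BJ)/def2-SVP in the gas phase, in electronic energy, above the complex of the two partners. The product side comes with a reaction energy of -75.8 kcal/mol at B3LYP-D3(BJ)/def2-SVP in the gas phase, in electronic energy, between the minima at the two ends of the path.

Now we take up B3LYP/def2-SVP. This single point gives a 7.1 kcal/mol barrier at B3LYP/def2-SVP//B3LYP-D3(BJ)/def2-SVP in the gas phase, in electronic energy, above the complex of the two partners. For the product side we write down a reaction energy of -73.0 kcal/mol at B3LYP/def2-SVP//B3LYP-D3(BJ)/def2-SVP in the gas phase, in electronic energy, between the minima at the two ends of the path. Going from B3LYP-D3(BJ)/def2-SVP to B3LYP/def2-SVP//B3LYP-D3(BJ)/def2-SVP, in electronic energy in the gas phase, raises the barrier, counted from the complex of the two partners, by 2.7 kcal/mol.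

Next the basis set changes, and we take B3LYP/6-31G(d). Here we have a 6.5 kcal/mol barrier at B3LYP/6-31G(d)//B3LYP-D3(BJ)/def2-SVP in the gas phase, in electronic energy, above the complex of the two partners. Beside it goes a reaction energy of -75.9 kcal/mol at B3LYP/6-31G(d)//B3LYP-D3(BJ)/def2-SVP in the gas phase, in electronic energy, between the minima at the two ends of the path. Going from B3LYP-D3(BJ)/def2-SVP to B3LYP/6-31G(d)//B3LYP-D3(BJ)/def2-SVP, in electronic energy in the gas phase, raises the barrier, counted from the complex of the two partners, by 2.1 kcal/mol.

Then we turn to another functional, with PBE0-D3(BJ)/def2-SVP. The board now carries a 3.1 kcal/mol barrier at PBE0-D3(BJ)/def2-SVP//B3LYP-D3(BJ)/def2-SVP in the gas phase, in electronic energy, above the complex of the two partners. With it stands a reaction energy of -86.4 kcal/mol at PBE0-D3(BJ)/def2-SVP//B3LYP-D3(BJ)/def2-SVP in the gas phase, in electronic energy, between the minima at the two ends of the path. Going from B3LYP-D3(BJ)/def2-SVP to PBE0-D3(BJ)/def2-SVP//B3LYP-D3(BJ)/def2-SVP, in electronic energy in the gas phase, lowers the barrier, counted from the complex of the two partners, by 1.3 kcal/mol.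

That leaves ωB97X-D/def2-SVP for the end of our round. This single point gives a 6.1 kcal/mol barrier at ωB97X-D/def2-SVP//B3LYP-D3(BJ)/def2-SVP in the gas phase, in electronic energy, above the complex of the two partners. The product side shows a reaction energy of -84.9 kcal/mol at ωB97X-D/def2-SVP//B3LYP-D3(BJ)/def2-SVP in the gas phase, in electronic energy, between the minima at the two ends of the path. Going from B3LYP-D3(BJ)/def2-SVP to ωB97X-D/def2-SVP//B3LYP-D3(BJ)/def2-SVP, in electronic energy in the gas phase, raises the barrier, counted from the complex of the two partners, by 1.7 kcal/mol. Outside that comparison, ωB97M-V/def2-TZVP, which benchmarks usually find more accurate, gives this step a reaction energy of -80.3 kcal/mol on the same geometries.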